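Can you take me through how these two molecules become one ring?

Gladly, and we will go slowly. Start at the reactant end of the path, where every bond stands as drawn on the left of this reaction: `C1CC1[N+:1](=[CH2:8])[O-:4].C[C:5]#[C:3]c1c(F)c(F)c(F)c(F)c1F>>C[C:5]1=[C:3](c2c(F)c(F)c(F)c(F)c2F)[CH2:8][N:1](C2CC2)[O:4]1`. The step drawn here, read from left to right, is a 1,3-dipolar cycloaddition of a nitrone to an alkyne.

Read the left-hand molecule with care. N1 carries a formal positive charge and three groups: a double bond to the methylene carbon C8, a single bond to O4, which carries a formal negative charge, and a three-membered carbon ring. In the other molecule, C3 and C5 share a triple bond. C3 bears a benzene ring with five fluorine atoms, and C5 bears a methyl group.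

Now compare the right-hand side of the arrow. Two bonds form: C8-C3 and O4-C5. C8 and O4 are the two ends of the chain through N1, and each of them ends up on one carbon of the former triple bond. C8-N1 drops to a single bond. C3-C5, drawn triple on the left, is drawn double on the right. The product holds a new ring of five atoms, with the nitrogen bonded to the oxygen and the three-membered ring still attached to the nitrogen. C5 keeps its methyl group, C3 keeps its fluorinated ring, and C8 keeps its two hydrogens.

With the drawing clear, we can walk along the path, and two conventions come along with us. Unless something else is named, an energy here is an electronic energy at B3LYP-D3(BJ)/def2-SVP in the gas phase and a barrier is counted from the complex of the two partners. Also, charges are IAO charges and bond orders are Wiberg bond orders in the IAO basis.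

Keep your eye on C8-C3 and O4-C5. 23% into the stretch of the path in which the bonds change, the electronic energy at B3LYP-D3(BJ)/def2-SVP in the gas phase stands at 13.0 kcal/mol above the complex of the two partners; C8-C3 is 2.49 Å long (bond order 0.12), O4-C5 is 2.28 Å long (0.14).

How high is the pass between the two ends of the path? The calculation gives a barrier of 16.1 kcal/mol at B3LYP-D3(BJ)/def2-SVP in the gas phase, in electronic energy, above the complex of the two partners. Beside it stands a barrier of 18.4 kcal/mol at ωB97M-V/def2-TZVP//B3LYP-D3(BJ)/def2-SVP in the gas phase, in electronic energy, above the complex of the two partners.

Where does the transition state lie along the path? 44% of the stretch of the path in which the bonds change lies before the transition state.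

And how far have the two forming bonds come at that point? The two forming bonds have made 31% of their change in bond order at the transition state, on average: by that measure (under 40% early, over 60% late) it is early; where it lies on the way, in per cent of the stretch, is another measure.

Go on now, and look at C8-C3 and O4-C5 once more. 73% into the stretch of the path in which the bonds change, the electronic energy at B3LYP-D3(BJ)/def2-SVP in the gas phase stands at 1.6 kcal/mol above the complex of the two partners; C8-C3 is 1.84 Å long (bond order 0.75), O4-C5 is 1.75 Å long (0.71).

The path goes on beyond the point at 73% of that stretch: the energy there is still 40.7 kcal/mol above the minimum at the product end of the path. The whole step has a -39.1 kcal/mol reaction energy at B3LYP-D3(BJ)/def2-SVP in the gas phase, in electronic energy, between the minima at the two ends of the path.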